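I start from what the forecaster saw: `C[Si](C)(C)O[C@@H:1]1[C:2](C)=[C:3](C)[C:6]1=O>>C[Si](C)(C)O/[CH:1]=[C:2](\C)[C:3](C)=[C:6]=O`. The forecaster pictured one stretching and twisting of the four-membered ring.

I read the drawing before going on. The ring holds four atoms: C1, C2, C3 and C6. C1 carries a hydrogen and the trimethylsiloxy group. C2 and C3 carry one methyl group each. C6 is the carbonyl carbon. One bond breaks, and that is C6-C1. C2-C1 rises to a double bond. C6-C3 rises to a double bond. C3-C2 drops to a single bond. C6 and its oxygen end as a ketene unit. No new bond forms. The step drawn here, read from left to right, is an electrocyclic ring opening of a cyclobutenone to a vinylketene.

I take the forecaster's reasoning next, in order. The forecaster reasoned that the siloxy group on C1 would be the decisive one. It reasoned that an oxygen lone pair should push into the breaking bond. The forecaster pictured this help with the siloxy group rotated outward. The forecaster argued that a donor on the breaking carbon should lower the barrier. It thought the ketene fragment would already be partly formed in the ring, which would ease the opening.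

That covers the barrier. Now the place of the saddle point. The forecaster judged that relief from opening the ring would roughly balance the cost of making the ketene. It concluded that the step should sit close to thermoneutral or mildly endothermic, and that the transition state should lie near the middle of the path. One item remains. The forecaster expected C6-C1 to stretch well beyond a normal single bond and to stay short of cleavage.

That is the whole forecast. I turn to the calculation and take one thing at a time. I need the convention first. Barriers are counted from the minimum at the reactant end of the path; unless something else is named they are given in enthalpy, in the gas phase, at ωB97X-D/def2-TZVP//B3LYP-D3(BJ)/def2-SVP. The path comes before any height. The path has a single stage. The calculation gives a barrier of 25.8 kcal/mol in enthalpy above the minimum at the reactant end of the path at ωB97X-D/def2-TZVP//B3LYP-D3(BJ)/def2-SVP in the gas phase. The blind forecast of 26.0 kcal/mol for the barrier in enthalpy above the minimum at the reactant end of the path at ωB97X-D/def2-TZVP//B3LYP-D3(BJ)/def2-SVP in the gas phase was 0.2 kcal/mol too high, which counts as a hit. I go on to the step as a whole and note a reaction energy in enthalpy between the minima at the two ends of the path at ωB97X-D/def2-TZVP//B3LYP-D3(BJ)/def2-SVP in the gas phase that comes to 6.4 kcal/mol.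

Now the saddle point. The optimised structure has a single imaginary frequency of 525i cm-1. I look at the breaking bond. In the calculation it goes through a C6-C1 distance of 1.57 Å at the reactant end of the path and a C6-C1 distance of 2.10 Å at the transition state. The forecast of 2.10 Å for C6-C1 was exactly right, which counts as a hit.

I move to bond orders and charges. By bond order is meant the Wiberg bond order in the IAO basis, by charge the IAO charge, at B3LYP-D3(BJ)/def2-SVP. I check the two ends of the breaking bond. The carbonyl end shows C6 with a charge of 0.34 e at the reactant end of the path and C6 with a charge of 0.34 e at the transition state. The other end shows C1 with a charge of 0.05 e at the reactant end of the path and C1 with a charge of -0.01 e at the transition state.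

Then the bonds themselves. The ring bond keeps a bond order of 0.40 for C6-C1, and C6-C1 stands at 58% of its change in bond order. Beside it I set a bond order of 1.36 for C6-C3, a bond order of 1.30 for C2-C1 and a bond order of 1.32 for C3-C2. As for where the saddle point stands on the path, the blind forecast that the transition state would be central holds: this is a central transition state.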